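The structures as drawn can be read from the sulfur end. In `C[S:9][O:3][C:1](C)(C)[C:5]#[C:8]c1c(F)c(F)c(F)c(F)c1F` a methyl group sits on S9, S9 is joined to O3, and O3 is joined to C1. C1 bears two methyl groups and the alkyne carbon C5. The second alkyne carbon, C8, carries a pentafluorophenyl ring. In `C[S:9][O:3][C:1](C)(C)[C:5]#[C:8]c1ccccc1` the same carbon carries a phenyl ring, and nothing else differs between the two. S9 and C8 share no bond in either reactant.

The step as drawn for the first member is `C[S:9][O:3][C:1](C)(C)[C:5]#[C:8]c1c(F)c(F)c(F)c(F)c1F>>C[S@@:9](=[O:3])[C:8](c1c(F)c(F)c(F)c(F)c1F)=[C:5]=[C:1](C)C`. C8-S9 forms and C1-O3 breaks, while C5-C1 and S9-O3 rise to double bonds and C5-C8 drops from a triple to a double bond. At the transition state the reacting atoms form a ring of five atoms. The one change therefore stands directly on C8, an atom that takes up a new bond.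

The forecaster reasoned that sulfur would lose electron density and that C8 would gain it as the new bond formed. It expected the pentafluorophenyl ring to pull density from the alkyne and make C8 a readier acceptor for the incoming sulfur. The forecaster thought that this ring would also stabilize partial negative charge at C8 in the transition state. The forecaster concluded that the pentafluorophenyl member should have the lower barrier, and it guessed at the size of the gap.

Unless something else is named, barriers are counted from the minimum at the reactant end of the path and given in electronic energy, in the gas phase, at ωB97M-V/def2-TZVP//B3LYP-D3(BJ)/def2-SVP. On the direction of the effect, the blind forecast that the pentafluorophenyl member would have the lower barrier does not hold: the barrier in electronic energy above the minimum at the reactant end of the path at ωB97M-V/def2-TZVP//B3LYP-D3(BJ)/def2-SVP in the gas phase for the pentafluorophenyl member, 23.1 kcal/mol, is higher than that for the phenyl member, 21.7 kcal/mol. The blind forecast of 2.0 kcal/mol for the gap by which the pentafluorophenyl member would lie below the other, both barriers taken in electronic energy above the minimum at the reactant end of the path at ωB97M-V/def2-TZVP//B3LYP-D3(BJ)/def2-SVP in the gas phase, came out 3.4 kcal/mol too large. Set side by side, the barrier in electronic energy above the minimum at the reactant end of the path at ωB97M-V/def2-TZVP//B3LYP-D3(BJ)/def2-SVP in the gas phase of the phenyl member lies 1.4 kcal/mol below that of the pentafluorophenyl member.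

The transition states come next, beginning at the carbon that carries the ring. The bond to ask about there is C8-S9, the one that forms on that atom. In the calculation, C8-S9 at the transition state of the phenyl member, 2.39 Å, is shorter than that bond at the transition state of the pentafluorophenyl member, 2.43 Å. The bond that breaks, C1-O3, stands on C1, two bonds away from C8. For this bond, C1-O3 at the transition state of the pentafluorophenyl member, 1.92 Å, is shorter than that bond at the transition state of the phenyl member, 1.97 Å.

Both bonds can also be followed by their change in order. Bond orders are Wiberg bond orders in the IAO basis, at B3LYP-D3(BJ)/def2-SVP. On that measure, the two members are about the same in the mean share of their change in bond order that the two forming and breaking bonds have made and the synchronicity, all at the transition state. Along the path, the transition state is central in both members.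

The step ends at `CC(C)=C=C(c1c(F)c(F)c(F)c(F)c1F)[S@@](C)=O` for the pentafluorophenyl member and at `CC(C)=C=C(c1ccccc1)[S@@](C)=O` for the phenyl member. For these two end points, the reaction energy in electronic energy between the minima at the two ends of the path at ωB97M-V/def2-TZVP//B3LYP-D3(BJ)/def2-SVP in the gas phase for the pentafluorophenyl member, 0.5 kcal/mol, and that for the phenyl member, -0.3 kcal/mol, are about the same.

One further pair of figures lets the reader see how the effect depends on the method. The pentafluorophenyl member comes to a barrier of 19.7 kcal/mol in electronic energy above the minimum at the reactant end of the path at B3LYP-D3(BJ)/def2-SVP in the gas phase for the pentafluorophenyl member. The phenyl member has a barrier of 18.8 kcal/mol in electronic energy above the minimum at the reactant end of the path at B3LYP-D3(BJ)/def2-SVP in the gas phase for the phenyl member.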